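The question is where along its path the saddle point of this step lies, how that position goes with the reaction energy inside its class and from class to class, and whether this step goes with its class.

Drawn as `C[C:8]1=[C:7](c2ccoc2)[CH2:1][C:4](=[O:5])[CH2:2]1>>C[C:8]([C:7](c1ccoc1)=[CH2:1])=[CH2:2].[C-:4]#[O+:5]`, the reactant carries a furan ring on C7 and a methyl group on C8. C1 is a methylene carbon next to C7, and C2 is a methylene carbon next to C8. Both methylene carbons are also bonded to the carbonyl carbon C4. The furan ring is joined to C7 through a ring carbon that has no bond to the furan oxygen. C4 bears O5, C1 and C2, and it has no hydrogen.

As drawn, from left to right, this step is a cheletropic loss of carbon monoxide from a cyclic ketone to a diene.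

The reactant `C[C:8]1=[C:7](c2ccoc2)[CH2:1][C:4](=[O:5])[CH2:2]1` is the cyclic ketone. C8, C7, C1, C4 and C2 make up its five-membered ring, which holds the carbon-carbon double bond C7-C8 and the carbonyl carbon C4. C4 reaches the two alkene carbons only through C1 and C2. The products are the diene `C=C(C)C(=C)c1ccoc1` and carbon monoxide, `[C-]#[O+]`.

Two bonds break, C1-C4 and C2-C4, and both are single bonds to the carbonyl carbon. The ring opens at C4 on both of its sides, and C4 departs with O5 as carbon monoxide. No bond forms between atoms that are unbonded in the reactant. Four bonds change their order instead. C1-C7 rises to a double bond, and C8-C2 rises to a double bond. C7-C8 drops to a single bond, and C4-O5 rises to the triple bond drawn in carbon monoxide.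

The chain C1, C7, C8, C2 stays connected, and in the diene C1 and C2 are its methylene ends. The furan ring and the methyl group stand on the two inner carbons, C7 and C8. Neither group has a bond among those that change, and each remains on its carbon. The two breaking bonds differ as drawn: C1 is attached to the carbon bearing the furan ring, and C2 to the carbon bearing the methyl group.

At B3LYP-D3(BJ)/def2-SVP in the gas phase: electronic energies, counted from the minimum at the reactant end of the path; a bond's progress is the share made of its change in Wiberg bond order between the path's two ends. 57.1 kcal/mol is the barrier, +31.5 kcal/mol the reaction energy. At the saddle point C1-C4 measures 2.08 Å (bond order 0.43) and C2-C4 measures 2.17 Å (bond order 0.38). At the saddle point the two breaking bonds have come 59% of their way on the mean; its class, 333 steps computed alike, has a median of 58%, with eight of ten from 56% to 60%: this step lies at the upper edge of that span. Cut in two at their median reaction energy, +28.4 kcal/mol, these steps part so: the less uphill half has its saddle points at a median of 57%, the other half at 58%: in this class the two halves do not part clearly; this step is of the more uphill half. Three classes computed alike, in the order of their median reaction energies, each with that median and with the median of how far the bonds have come at its saddle points: 410 steps of the kind a 1,3-dipolar cycloaddition of a nitrile sulfide to an alkene: -33.6 kcal/mol, 27%; 45 steps of the kind a 1,3-dipolar cycloaddition of an azimine to an alkene: -26.9 kcal/mol, 39%; this step's own class, 333 steps: +28.4 kcal/mol, 58%. With the geometries unchanged, a better level, ωB97M-V/def2-TZVP, gives this step a reaction energy of +26.2 kcal/mol. At ωB97M-V/def2-TZVP the median reaction energy for this step's class would be about +24 kcal/mol in place of +28.4 kcal/mol. At ωB97M-V/def2-TZVP the median reaction energy for the 1,3-dipolar cycloaddition of a nitrile sulfide to an alkene would be about -44 kcal/mol in place of -33.6 kcal/mol.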